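Which bonds have to be made and broken in `[CH:3]#[N+:4][CH2-:6].C[C:5](C=O)=[CH2:7]>>C[C@:5]1(C=O)[CH2:6][N:4]=[CH:3][CH2:7]1`, and how far does the barrier of this step depend on the calculation behind it?

The step drawn here, read from left to right, is a 1,3-dipolar cycloaddition of a nitrile ylide to an alkene. Two bonds have to be made: C3-C7 and C6-C5 form. No bond breaks outright. Look at the two molecules in turn.

The ylide, `[CH:3]#[N+:4][CH2-:6]`, is a chain of three heavy atoms. Its end carbon C3 carries one hydrogen and is triply bonded to N4. N4 carries the formal positive charge and is singly bonded to C6. C6 is a methylene carbon with the formal negative charge.

The alkene, `[CH2:7]=[C:5](C)C=O`, has a double bond between C7 and C5. C7 is a bare methylene end with two hydrogens. C5 is the substituted end: it carries a methyl group and a formyl group, and it has no hydrogen.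

Now pair the ends. C3, at one end of the ylide, meets C7, the methylene end of the alkene. C6, at the other end of the ylide, meets C5, the carbon with both substituents. Each end of the ylide finds one carbon of the alkene's double bond, and C7-C5 drops to a single bond. The methyl group and the formyl group stay on C5 as drawn.

The product, `C[C@@:5]1(C=O)[CH2:7][CH:3]=[N:4][CH2:6]1`, has a new five-membered ring of four carbons and one nitrogen, closed by the two new bonds. C5 bears four carbon neighbours and is a stereocentre as drawn. The ylide's triple bond stands as a carbon-nitrogen double bond in the ring, and the formal charges are gone.

Counted from the complex of the two partners: electronic energies, gas phase, geometries from B3LYP-D3(BJ)/def2-SVP throughout. From the separated molecules this step's barrier at B3LYP-D3(BJ)/def2-SVP reads -0.7 kcal/mol: the minus sign means that the saddle point lies below them; they first bind to a complex 5.2 kcal/mol below them, and from that complex the barriers here are counted. One caution: in a basis of this size each partner borrows the other's basis functions once the two are close, which lowers the complex and the transition state by a few kcal/mol against the separated molecules (basis-set superposition). +0.6 kcal/mol: by so much this step's barrier moves from B3LYP-D3(BJ)/def2-SVP, 4.5 kcal/mol, to B3LYP-D3(BJ)/def2-TZVP, 5.1 kcal/mol. Among the 193 steps of its class computed alike the median move is +0.3 kcal/mol; between -0.3 kcal/mol and +0.7 kcal/mol lie eight of ten: this step lies inside that span. The class's median move, +0.3 kcal/mol, is small: what counts on a next step of this class computed alike is the allowance: the barrier at B3LYP-D3(BJ)/def2-SVP with the median added came within 0.6 kcal/mol of the barrier at B3LYP-D3(BJ)/def2-TZVP in eight of ten or more of these steps. For this step too the sum came within the allowance: 4.8 kcal/mol, 0.3 kcal/mol from its barrier at B3LYP-D3(BJ)/def2-TZVP; with nothing added the two barriers lie 0.6 kcal/mol apart; this step is one of the 193 steps counted.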